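In `C[C:8]([CH:2]=[CH2:5])=[CH2:7].C/[N:9]=[CH:1]/C1OCCO1>>C[C:8]1=[CH:2][CH2:5][N:9](C)[C@H:1](C2OCCO2)[CH2:7]1`, a methyl group sits on C8, next to the methylene end C7 of the diene; the other methylene end, C5, is bonded to C2, which carries one hydrogen. In the heterodienophile, N9 carries a methyl group, and C1 carries one hydrogen and a five-membered ring with two oxygen atoms, attached through the carbon between those oxygens. Two bonds form, C7-C1 and C5-N9, so a six-membered ring closes in the product `C[C:8]1=[CH:2][CH2:5][N:9](C)[C@H:1](C2OCCO2)[CH2:7]1`. Each new bond ties a methylene end to a substituted atom: C7 to C1 with its ring, C5 to N9 with its methyl group. In the drawn product, C8-C2 rises to a double bond, C7-C8 drops to a single bond, C2-C5 drops to a single bond and C1-N9 drops to a single bond.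

The step drawn here, read from left to right, is a hetero-Diels-Alder reaction of a diene with a heterodienophile.

The saddle point and the minima on both sides were optimised at B3LYP-D3(BJ)/def2-SVP. At the saddle point the reacting atoms form a ring of six atoms, and the shape is endo. Every other level in this discussion is a single point on those geometries, and no structure was optimised again at those levels. How high is the barrier at the geometry's own level, and what is the energy of the whole step? How far do these numbers differ from level to level? Which level is right is a question that this comparison leaves open.

Energies are given in electronic energy at B3LYP-D3(BJ)/def2-SVP in the gas phase and a barrier is counted from the separated molecules, unless something else is named. For this step the calculation gives a 17.0 kcal/mol barrier at B3LYP-D3(BJ)/def2-SVP in the gas phase, in electronic energy, above the separated molecules. The same calculation also yields a reaction energy of -37.2 kcal/mol at B3LYP-D3(BJ)/def2-SVP in the gas phase, in electronic energy, between the separate, relaxed molecules of the two sides.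

Three further levels remain. Two of them share one basis set, and the third uses the basis set of the geometry's own level. What does each give for the climb from the separated molecules, and for the whole step?

The first of the pair gives a 24.4 kcal/mol barrier at M06-2X/def2-TZVP//B3LYP-D3(BJ)/def2-SVP in the gas phase, in electronic energy, above the separated molecules. It also gives a reaction energy of -34.7 kcal/mol at M06-2X/def2-TZVP//B3LYP-D3(BJ)/def2-SVP in the gas phase, in electronic energy, between the separate, relaxed molecules of the two sides. Going from B3LYP-D3(BJ)/def2-SVP to M06-2X/def2-TZVP//B3LYP-D3(BJ)/def2-SVP, in electronic energy in the gas phase, raises the barrier, counted from the separated molecules, by 7.4 kcal/mol.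

The second of the pair brings a 25.2 kcal/mol barrier at ωB97M-V/def2-TZVP//B3LYP-D3(BJ)/def2-SVP in the gas phase, in electronic energy, above the separated molecules. Beside it stands a reaction energy of -35.6 kcal/mol at ωB97M-V/def2-TZVP//B3LYP-D3(BJ)/def2-SVP in the gas phase, in electronic energy, between the separate, relaxed molecules of the two sides. Going from B3LYP-D3(BJ)/def2-SVP to ωB97M-V/def2-TZVP//B3LYP-D3(BJ)/def2-SVP, in electronic energy in the gas phase, raises the barrier, counted from the separated molecules, by 8.2 kcal/mol.

That leaves the third single-point level, which gives a 20.7 kcal/mol barrier at ωB97X-D/def2-SVP//B3LYP-D3(BJ)/def2-SVP in the gas phase, in electronic energy, above the separated molecules. For the whole step it gives a reaction energy of -44.7 kcal/mol at ωB97X-D/def2-SVP//B3LYP-D3(BJ)/def2-SVP in the gas phase, in electronic energy, between the separate, relaxed molecules of the two sides. Going from B3LYP-D3(BJ)/def2-SVP to ωB97X-D/def2-SVP//B3LYP-D3(BJ)/def2-SVP, in electronic energy in the gas phase, raises the barrier, counted from the separated molecules, by 3.7 kcal/mol.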